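`C[CH:1]=[N+:8]=[N-:9].COc1ccc(N=[C:2]=[S:3])cc1`

Five atoms make up the ring in which the bonds change, C1, N8, N9, S3 and C2, and the step is drawn as `C[CH:1]=[N+:8]=[N-:9].COc1ccc(N=[C:2]=[S:3])cc1>>COc1ccc(/N=[C:2]2\[C@@H:1](C)[N:8]=[N:9][S:3]2)cc1`. C1 is the carbon of the diazo group, carrying a methyl group and a hydrogen, and N8 and N9 are the two nitrogens attached to it in a chain. C2 and S3 are the central carbon and the sulfur of the isothiocyanate group, whose nitrogen bears the methoxyphenyl ring. Two bonds form, C1-C2 and N9-S3, and they close the five-membered ring. C1-N8 drops to a single bond. C2-S3 drops to a single bond. The product, `COc1ccc(/N=[C:2]2/[S:3][N:9]=[N:8][C@@H:1]2C)cc1`, carries no formal charges, and its aryl-bearing nitrogen is joined to C2 by a double bond outside the ring.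

The step drawn here, read from left to right, is a 1,3-dipolar cycloaddition of a diazo compound to an isothiocyanate.

How high is the saddle point of this step above the two starting molecules? What does that height become in another kind of energy, at another level of theory, in another medium?

As a convention for what comes, unless the sentence names something else, read every energy as electronic energy at ωB97M-V/def2-TZVP on geometries from B3LYP-D3(BJ)/def2-SVP in the gas phase and every barrier as measured from the separated molecules. On that convention, the calculation finds a barrier that comes to 14.6 kcal/mol in electronic energy above the separated molecules at ωB97M-V/def2-TZVP//B3LYP-D3(BJ)/def2-SVP in the gas phase.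

What becomes of this number when the nuclei are allowed their vibrations? The zero-point term enters at this point, and the step then has a barrier that comes to 15.7 kcal/mol in electronic energy with zero-point energy above the separated molecules at ωB97M-V/def2-TZVP//B3LYP-D3(BJ)/def2-SVP in the gas phase. Thermal terms come in with the enthalpy, where the step has a barrier that comes to 15.0 kcal/mol in enthalpy above the separated molecules at ωB97M-V/def2-TZVP//B3LYP-D3(BJ)/def2-SVP in the gas phase. The free energy of activation is the free-energy difference between the transition state and the separated reactants in a chosen standard state. The calculation then arrives at a barrier that comes to 29.0 kcal/mol in free energy (harmonic, 1 atm) above the separated molecules at ωB97M-V/def2-TZVP//B3LYP-D3(BJ)/def2-SVP in the gas phase. The low vibrational modes can be handled in another way, and the step then has a barrier that comes to 29.3 kcal/mol in free energy (low modes after Grimme, 1 atm) above the separated molecules at ωB97M-V/def2-TZVP//B3LYP-D3(BJ)/def2-SVP in the gas phase. A change of standard state completes the series, with a barrier that comes to 27.1 kcal/mol in free energy (harmonic, 1 M) above the separated molecules at ωB97M-V/def2-TZVP//B3LYP-D3(BJ)/def2-SVP in the gas phase for the harmonic modes and a barrier that comes to 27.4 kcal/mol in free energy (low modes after Grimme, 1 M) above the separated molecules at ωB97M-V/def2-TZVP//B3LYP-D3(BJ)/def2-SVP in the gas phase for the other treatment.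

The next variable is the level of theory, with the geometries held as they are. With the saddle point and the minima on both sides kept as optimised at B3LYP-D3(BJ)/def2-SVP, the barrier in electronic energy above the separated molecules in the gas phase comes to 12.8 kcal/mol at B3LYP-D3(BJ)/def2-SVP, 18.9 kcal/mol at B3LYP/6-31G(d), 12.3 kcal/mol at PBE0-D3(BJ)/def2-TZVP, 14.4 kcal/mol at ωB97X-D/6-311+G(d,p) and 14.6 kcal/mol at ωB97M-V/def2-TZVP. Taken one by one against the geometry's own level, in electronic energy in the gas phase, the change from B3LYP-D3(BJ)/def2-SVP to B3LYP/6-31G(d)//B3LYP-D3(BJ)/def2-SVP raises the barrier, counted from the separated molecules, by 6.1 kcal/mol. In turn, in electronic energy in the gas phase, the change from B3LYP-D3(BJ)/def2-SVP to PBE0-D3(BJ)/def2-TZVP//B3LYP-D3(BJ)/def2-SVP moves the barrier, counted from the separated molecules, by 0.5 kcal/mol: the two values count as about the same. In electronic energy in the gas phase, the change from B3LYP-D3(BJ)/def2-SVP to ωB97X-D/6-311+G(d,p)//B3LYP-D3(BJ)/def2-SVP raises the barrier, counted from the separated molecules, by 1.6 kcal/mol.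

Last comes the medium, compared at the level of the geometries. The barrier, counted from the separated molecules, falls by 2.7 kcal/mol on the way from the gas phase into a conductor-like polarizable continuum model of acetonitrile, at B3LYP-D3(BJ)/def2-SVP, in electronic energy. Next, the barrier, counted from the separated molecules, falls by 2.7 kcal/mol on the way from the gas phase into the SMD (solvation model based on density) continuum model of acetonitrile, at B3LYP-D3(BJ)/def2-SVP, in electronic energy. The barrier, counted from the separated molecules, falls by 1.3 kcal/mol on the way from the gas phase into a conductor-like polarizable continuum model of toluene, at B3LYP-D3(BJ)/def2-SVP, in electronic energy. Finally, the barrier, counted from the separated molecules, moves by 0.3 kcal/mol on the way from the gas phase into the SMD (solvation model based on density) continuum model of toluene, at B3LYP-D3(BJ)/def2-SVP, in electronic energy: the two values count as about the same.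

What remains is where the step leads, the five-membered ring of the product. The step has a -2.2 kcal/mol reaction energy in electronic energy between the minima at the two ends of the path at B3LYP-D3(BJ)/def2-SVP in the gas phase. The step shows a -12.3 kcal/mol reaction energy in electronic energy between the minima at the two ends of the path at ωB97M-V/def2-TZVP//B3LYP-D3(BJ)/def2-SVP in the gas phase.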